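How close can a forecast made from the drawn structures alone come to the real transition state of this step?

Let us take it slowly. The forecaster had the structures, the list of bonds that change, the level and the medium. It had no number from the calculation. Here is the step as drawn: `Clc1ccc([C@@:7]23[CH:11]=[CH:6][C@@H:2]([CH:10]=[CH:3]2)[CH2:4][CH2:8]3)cc1>>Clc1ccc(-[c:7]2[cH:11][cH:6][cH:2][cH:10][cH:3]2)cc1.[CH2:4]=[CH2:8]`.

The step drawn here, read from left to right, is a retro-Diels-Alder loss of an alkene from a bicyclooctadiene to an arene.

Begin with the left side. C7 carries the chloroaryl group and C2 carries a hydrogen. These two bridgeheads are linked three ways: through C11 and C6, through C3 and C10, and through C8 and C4. The carbons C7, C11, C6, C2, C10 and C3 make a six-membered ring with the double bonds C11-C6 and C10-C3. On the right that ring is an arene, and C4 and C8 have left as an alkene. So two bonds must break, C7-C8 and C2-C4.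

Now the reasoning. The forecaster reasoned that closing an arene ring should release much energy, so the transition state should be early. It also argued that breaking C7-C8 would let the aryl ring begin to conjugate with the new ring. The forecaster concluded that C7-C8 should be longer than C2-C4 at the transition state. For the barrier, the gain of the arene ring should ease the climb, and the forecaster thought that stretching two carbon-carbon bonds at once would still demand real energy.

Now turn to the geometry. The optimised reactant has C7-C8 measuring 1.59 Å at the reactant end of the path and C2-C4 measuring 1.57 Å. The saddle point carries a single imaginary frequency of 581i cm-1. There the calculation finds C7-C8 measuring 2.16 Å at the transition state.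

The forecast of 2.28 Å for C7-C8 is 0.12 Å longer than the calculated value and counts as a hit.

At the other bridgehead, the structure has C2-C4 measuring 2.02 Å.

The forecast of 2.15 Å for C2-C4 is 0.13 Å longer than the calculated value and counts as a hit.

What about the electrons in these bonds? Bond orders are Wiberg bond orders in the IAO basis and charges are IAO charges, at B3LYP-D3(BJ)/def2-SVP. The two breaking bonds show a bond order of 0.44 for C7-C8 at the transition state and a bond order of 0.52 for C2-C4. The bridge itself shows a bond order of 1.40 for C4-C8. Around C7, the ring has a bond order of 1.17 for C7-C11 and a bond order of 1.18 for C7-C3. Around C2, it has a bond order of 1.18 for C6-C2 and a bond order of 1.18 for C2-C10. The remaining two ring bonds stand at a bond order of 1.69 for C11-C6 and a bond order of 1.69 for C10-C3.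

Look next at the motion across the saddle point: C7-C8 makes up 35% of the stretching of the two breaking bonds in the imaginary mode, and C2-C4 makes up 65% of the stretching of the two breaking bonds in the imaginary mode.

How far along is the step at this point? C7-C8 stands at 52% of its change in bond order at the transition state, and C2-C4 stands at 45% of its change in bond order. On average the two breaking bonds stand at 49% of their change in bond order.

The blind forecast that the transition state would be early does not hold: the saddle point is central.

That leaves the energies. Unless something else is named, an energy here is an electronic energy at ωB97M-V/def2-TZVP on geometries from B3LYP-D3(BJ)/def2-SVP in the gas phase, and a barrier is counted from the minimum at the reactant end of the path. The path has a single stage. For the step as a whole, the calculation arrives at a reaction energy in electronic energy between the minima at the two ends of the path at ωB97M-V/def2-TZVP//B3LYP-D3(BJ)/def2-SVP in the gas phase that comes to -6.6 kcal/mol. The climb to the saddle point comes out as a barrier of 32.7 kcal/mol in electronic energy above the minimum at the reactant end of the path at ωB97M-V/def2-TZVP//B3LYP-D3(BJ)/def2-SVP in the gas phase.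

The blind forecast of 34.0 kcal/mol for the barrier in electronic energy above the minimum at the reactant end of the path at ωB97M-V/def2-TZVP//B3LYP-D3(BJ)/def2-SVP in the gas phase lies 1.3 kcal/mol over the calculated value and counts as a hit.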